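What exactly changes between the two sides of this step, atom by atom?

Let us read it from the drawing: `O=[c:4]1[o:1][n:5][c:3](-[c:7]2ccc(-c3ccncc3)nc2)[o:6]1>>O=[C:4]=[O:1].c1cc(-c2cc[c:7]([N:5]=[C:3]=[O:6])cn2)ccn1`. The step drawn here, read from left to right, is a loss of carbon dioxide from a dioxazolone to an isocyanate (the Lossen type).

On the left stands one molecule, `O=[c:4]1[o:1][n:5][c:3](-[c:7]2ccc(-c3ccncc3)nc2)[o:6]1`. C3 carries an aryl group through C7, and it is also bonded to O6 and doubly bonded to N5. C7 is a ring carbon of a pyridine, and both ring carbons beside C7 carry hydrogen. One ring carbon lies between C7 and that pyridine's nitrogen. The ring carbon on that nitrogen's other side bears a second pyridine, attached through the carbon opposite its own nitrogen. The five-membered ring runs from O1 through N5, C3, O6 and C4 and closes back on O1. C4 sits between O1 and O6 and carries an exocyclic oxygen as a carbonyl group.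

On the right stand two molecules. One is carbon dioxide, `O=[C:4]=[O:1]`, built from C4, O1 and the exocyclic oxygen. The other is the isocyanate `[O:6]=[C:3]=[N:5][c:7]1ccc(-c2ccncc2)nc1`, in which C7 carries N5, N5 is doubly bonded to C3, and C3 is doubly bonded to O6.

C7-N5 is the new bond: C7 passes from C3 to N5, and C7-C3 breaks. In the five-membered ring, N5-O1 breaks and C4-O6 breaks. C3-O6 rises to a double bond, and O1-C4 rises to a double bond.

All energies are electronic energies in the gas phase; only the level of the energy changes: the geometries are those of B3LYP-D3(BJ)/def2-SVP; a reaction energy is the difference between the separate, relaxed molecules of the two sides. From M06-2X/def2-TZVP to ωB97M-V/def2-TZVP this step's reaction energy goes from -40.5 kcal/mol to -38.8 kcal/mol: the reaction energy shifts by +1.7 kcal/mol. Among the 256 steps counted for this class, the same change of level shifts the reaction energy by +1.6 kcal/mol in the median, by +1.4 kcal/mol to +1.9 kcal/mol in eight of ten; among those counted, this step lies inside that span. For a further step of this class, add 1.6 kcal/mol to its reaction energy at M06-2X/def2-TZVP to estimate the one at ωB97M-V/def2-TZVP, with a margin of 0.3 kcal/mol, that span's farthest reach from its median; it is the shift's spread that the margin measures: how near either level comes to the true value is another matter. Applied to this step, the rule turns -40.5 kcal/mol into -38.9 kcal/mol (plus 1.6 kcal/mol); the calculation at ωB97M-V/def2-TZVP has -38.8 kcal/mol, a gap of 0.1 kcal/mol, inside the margin.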